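`COCc1cccc([C:9]#[N+:6][S-:2])c1.[CH:5]#[CH:1]>>COCc1cccc(-[c:9]2[n:6][s:2][cH:1][cH:5]2)c1`

`CCC(=O)c1cccc([C:9]#[N+:6][S-:2])c1.[CH:5]#[CH:1]>>CCC(=O)c1cccc(-[c:9]2[n:6][s:2][cH:1][cH:5]2)c1`

Each of the two reactions drawn here, read from left to right, is a 1,3-dipolar cycloaddition of a nitrile sulfide to an alkyne.

The reacting atoms are identical in the methoxymethyl member and the propanoyl member. Each starts from an aryl nitrile sulfide, a chain of three atoms, C9, N6 and S2, with a formal positive charge on N6 and a formal negative charge on S2, and with C9 joined to a benzene ring by a single bond. The partner in each is acetylene, whose carbons C5 and C1 are joined by a triple bond and carry one hydrogen each. Two bonds form in each reaction, C9-C5 and S2-C1, and the drawing marks no bond as broken. The C9-N6 and C5-C1 bonds, both triple in the reactants, remain in the product as bonds of the new ring. The one group that is changed stands on the benzene ring, in the position meta to the ring carbon that carries C9. In the methoxymethyl member, a methylene carbon attached to the ring is bonded to an oxygen that bears a methyl group. In the propanoyl member, a ketone carbonyl carbon is attached to the ring and bears an ethyl group. This group stands neither on an atom that forms a bond nor next to one. Each product is an isothiazole, a five-membered ring of C9, N6, S2, C1 and C5, with the substituted benzene ring on C9.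

Both kinds of energy rest on the geometries computed at B3LYP-D3(BJ)/def2-SVP, and the harmonic frequencies are computed there too; a gap is called only where it is larger than 1.0 kcal/mol; both members' barriers are counted from the separated molecules; the level and the medium stay the same throughout: B3LYP-D3(BJ)/def2-SVP, in the gas phase; 298.15 K and 1 atm, ideal gas, are the conditions of the free energies; the free energy, unlike the electronic energy, counts that two separate molecules give up free motion to reach one saddle point.

The methoxymethyl member's barrier stands at 6.3 kcal/mol and the propanoyl member's at 7.6 kcal/mol in electronic energy; the gap is 1.3 kcal/mol, and the lower barrier is the methoxymethyl member's.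

The methoxymethyl member comes to a barrier of 16.8 kcal/mol in free energy, the propanoyl member to one of 18.2 kcal/mol; between the two lies a gap of 1.4 kcal/mol, the methoxymethyl member being the lower.

The methoxymethyl member's barrier moves by +10.5 kcal/mol from electronic energy to free energy, the propanoyl member's by +10.6 kcal/mol; the propanoyl member's barrier less the methoxymethyl member's makes a gap of +1.3 kcal/mol before the change and of +1.4 kcal/mol after, a move of 0.1 kcal/mol.

Among 343 counted pairs that 273 reactions of the class form, the same change of the kind of energy moves a barrier by 11.8 kcal/mol in the median and a pair's gap by 0.4 kcal/mol, sizes without sign; eight of ten gaps move by 1.0 kcal/mol or less; of the 116 pairs whose gap is called in electronic energy, the order in free energy is the same in 84, the reverse in none and too close to call in 32; this pair is one of those counted.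

As for a further pair of this class, take the gap in electronic energy as the estimate of the gap in free energy, usually to within 1.0 kcal/mol; a single barrier is another matter: its median move, 11.8 kcal/mol, is at least twice the gap's, 0.4 kcal/mol; these numbers are on the change of the kind of energy alone, not on how true the harmonic treatment is.

This pair's gap moves by 0.1 kcal/mol, within the allowance of 1.0 kcal/mol; the methoxymethyl member has the lower barrier in electronic energy and in free energy alike: the order holds.

How often such an estimate holds was counted on some computed cases of the class; for further cases it may hold less often.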